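You have a nitrogen-nitrogen double bond here, with an ethyl group on one end and a carboxyl group on the other: `C[CH2:6]/[N:1]=[N:8]\[C:3](=O)O>>C[CH:6]=[N+:1]=[N-:8].O=[CH:3]O`. What sits on the reacting atoms? N1 carries the ethyl group through its methylene carbon C6, and C6 holds the hydrogen H6 as well as the methyl group. N8 carries the carboxyl group through C3.

Which bonds must change? H6 leaves C6 and ends up on C3, so C6-H6 breaks and C3-H6 forms. C3-N8 breaks too, and that releases the carboxyl carbon, with H6 now on it, as the second product. C6-N1 rises to a double bond in the same step. At the saddle point the reacting atoms form a ring of five atoms: C6, N1, N8, C3 and H6.

Where was that saddle point found? It and the minima on both sides were optimised at B3LYP-D3(BJ)/def2-SVP, and every other level you meet here is a single point on those geometries. Two questions are open. How high is the barrier? And how far does the number differ from level to level?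

Start with the geometry's own level. What follows is electronic energy at B3LYP-D3(BJ)/def2-SVP in the gas phase wherever nothing else is named, with each barrier counted from the minimum at the reactant end of the path. The calculation finds a barrier in electronic energy above the minimum at the reactant end of the path at B3LYP-D3(BJ)/def2-SVP in the gas phase that comes to 44.2 kcal/mol. And the two ends of the path? Here you have a reaction energy in electronic energy between the minima at the two ends of the path at B3LYP-D3(BJ)/def2-SVP in the gas phase that comes to 6.3 kcal/mol.

Now take the second level, M06-2X/def2-TZVP. The single points give a barrier in electronic energy above the minimum at the reactant end of the path at M06-2X/def2-TZVP//B3LYP-D3(BJ)/def2-SVP in the gas phase that comes to 51.0 kcal/mol. For the two ends you get a reaction energy in electronic energy between the minima at the two ends of the path at M06-2X/def2-TZVP//B3LYP-D3(BJ)/def2-SVP in the gas phase that comes to 9.5 kcal/mol. How large is the shift against the geometry's own level? In electronic energy in the gas phase, the change from B3LYP-D3(BJ)/def2-SVP to M06-2X/def2-TZVP//B3LYP-D3(BJ)/def2-SVP raises the barrier, counted from the minimum at the reactant end of the path, by 6.9 kcal/mol.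

Then comes the third level, ωB97M-V/def2-TZVP, and you ask the same three things. For the saddle point you read a barrier in electronic energy above the minimum at the reactant end of the path at ωB97M-V/def2-TZVP//B3LYP-D3(BJ)/def2-SVP in the gas phase that comes to 50.2 kcal/mol. The two ends of the path come out with a reaction energy in electronic energy between the minima at the two ends of the path at ωB97M-V/def2-TZVP//B3LYP-D3(BJ)/def2-SVP in the gas phase that comes to 11.4 kcal/mol. And the shift? In electronic energy in the gas phase, the change from B3LYP-D3(BJ)/def2-SVP to ωB97M-V/def2-TZVP//B3LYP-D3(BJ)/def2-SVP raises the barrier, counted from the minimum at the reactant end of the path, by 6.0 kcal/mol.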